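Before anything happens, read the groups off the structures, here in the reaction as drawn: `O=[c:6]1[o:3][c:1](-c2ccccc2)[n:9][n:7]1-c1ccco1>>O=[C:6]=[O:3].c1ccc([C:1]#[N+:9][N-:7]c2ccco2)cc1`. The step drawn here, read from left to right, is a loss of carbon dioxide from a 1,3,4-oxadiazol-2(3H)-one to a nitrile imine.

What sits on the reacting atoms? C1 bears a phenyl group, joined to it by a single carbon-carbon bond. N7 bears a furan ring, attached through the furan carbon next to the furan oxygen. C6 bears an exocyclic oxygen, so it is a carbonyl carbon. O3 and N9 bear no substituent: each has only its two ring neighbours.

How is the central ring put together? Walk round it from the carbonyl carbon: C6, O3, C1, N9, N7, and back to C6. That makes five ring atoms, three of them heteroatoms, and the two nitrogens are neighbours. C1 stands between O3 and N9, and C6 stands between O3 and N7.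

Which bonds change? Two ring bonds break, C1-O3 and N7-C6, and these two share no atom. Cutting both divides the ring into two pieces: C6 and O3 with the carbonyl oxygen in one, and C1, N9 and N7 in the other. Does any bond form between atoms that were apart? The drawing has none.

What is new in the products? C6-O3 rises to a double bond, which leaves C6 with two double bonds to oxygen in carbon dioxide. C1-N9 rises to a triple bond in an open chain, with a formal plus charge on N9 and a formal minus charge on N7. The phenyl group on C1 and the furan ring on N7 are drawn unchanged at its two ends.

B3LYP-D3(BJ)/def2-SVP, gas phase, for energies, geometries and harmonic frequencies alike; in this class one molecule passes through the saddle point, and both barriers count from the reactant at its lowest located minimum. The energy that vibrations keep at absolute zero, the zero-point energy, differs between starting point and saddle point: that difference is added. In electronic energy 50.7 kcal/mol, with zero-point energy 47.4 kcal/mol: this reaction's correction comes to -3.3 kcal/mol. Four in five of 83 counted reactions of the class show a correction from -3.6 kcal/mol to -3.0 kcal/mol, median -3.3 kcal/mol. Taking 3.3 kcal/mol off the electronic barrier of each of these reactions gave the one with zero-point energy to within 0.3 kcal/mol in at least four cases in five: the margin to keep. Here: 47.4 kcal/mol with the median correction, 47.4 kcal/mol by the calculation: 0.0 kcal/mol apart, inside the margin. B3LYP-D3(BJ)/def2-SVP puts this step's electronic barrier too low: on the same geometries ωB97M-V/def2-TZVP gives 57.8 kcal/mol.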